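Look at the board with me: `C/[CH:5]=[O+:7]/[O-:8].O=C[C:2](Br)=[CH2:4]>>C[C@H:5]1[O:7][O:8][C@:2](Br)(C=O)[CH2:4]1`. The forecaster thought at once of a dipole with a nucleophilic carbon end at C5 and an electrophilic oxygen end at O8, but that is mistaken: in a carbonyl oxide the terminal oxygen is the nucleophilic end and the carbon the electrophilic one. The step drawn here, read from left to right, is a 1,3-dipolar cycloaddition of a carbonyl oxide to an alkene. Partner A is `C/[CH:5]=[O+:7]/[O-:8]`, which bears C5, O7 and O8, and partner B is `[CH2:4]=[C:2](Br)C=O`, which bears C2 and C4.

What can you read off the drawing for yourself? Two bonds form, C5-C4 and O8-C2. C5-O7 drops to a single bond, and so does C4-C2. In partner A, O7 stands between C5 and O8 and stays bonded to both, and C5 carries the methyl group. In partner B, C2 carries the bromine and the formyl group, while C4 is a methylene end. Every atom on the left turns up on the right, and the product holds a five-membered ring.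

What can you make of this with structures alone? The forecaster reasoned that the aldehyde group and the bromine would leave the double bond of partner B short of electrons. On its mistaken view of the dipole, the forecaster pictured C4 as the natural site for attack by C5, so C5-C4 should lead. It expected O8-C2 to lag and to stay long. On the same mistaken view, it reasoned that an oxygen end should be less eager to bond than a carbon end. It thought that the load of bromine and aldehyde group on C2 would slow that bond as well.

And the height of the barrier? The forecaster judged this dipole very reactive toward such an alkene. It argued that the cost in free energy should come mainly from bringing two molecules together and freezing their rotations and translations. It inferred a figure for the barrier from that reasoning. It concluded that the transition state should be early because the forming bonds would stay long and bond formation incomplete.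

Now you open the calculation and take the items one at a time: the lengths, then the bond orders, then the energies. The path runs in one stage. What do the new bonds measure at the saddle point? The optimised structure has C5-C4 at 2.30 Å at the transition state. The forecast of 2.25 Å for C5-C4 is 0.05 Å shorter than the calculated value and counts as a hit. The second new bond comes in with O8-C2 at 2.43 Å. The forecast of 2.45 Å for O8-C2 is 0.02 Å longer than the calculated value and counts as a hit. For comparison, the finished ring has C5-C4 at 1.54 Å at the product end of the path and O8-C2 at 1.38 Å.

How far have the bonds travelled, then? By bond order is meant the Wiberg bond order in the IAO basis, by charge the IAO charge, at B3LYP-D3(BJ)/def2-SVP. At the saddle point you find C5-C4 with a bond order of 0.26 at the transition state and O8-C2 with a bond order of 0.15. Beside them stand C5-O7 with a bond order of 1.38 and C4-C2 with a bond order of 1.62. C5-C4 has covered 24% of the way to its product bond order, while O8-C2 has covered 13% of the way to its product bond order. The two forming bonds have made 18% of their change in bond order on average. The blind forecast that the transition state would be early holds: the saddle point is early.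

Now to energy. What does it cost the partners to take up their saddle-point shapes? Energies are given in free energy (low modes after Grimme, 1 atm) at ωB97M-V/def2-TZVP//B3LYP-D3(BJ)/def2-SVP in the gas phase, unless something else is named, and a barrier is counted from the separated molecules. The electronic distortion energy of partner B at B3LYP-D3(BJ)/def2-SVP in the gas phase, 2.9 kcal/mol, is smaller than that of partner A, 4.5 kcal/mol. Once distorted, the two partners meet with an electronic interaction energy of -16.2 kcal/mol between the two distorted partners at the transition state at B3LYP-D3(BJ)/def2-SVP in the gas phase.

Which pairing of orbitals sits closer? Partner A has the HOMO of partner A at -6.3 eV at B3LYP-D3(BJ)/def2-SVP and the LUMO of partner A at -2.1 eV at B3LYP-D3(BJ)/def2-SVP. Partner B has the HOMO of partner B at -7.5 eV at B3LYP-D3(BJ)/def2-SVP and the LUMO of partner B at -2.4 eV at B3LYP-D3(BJ)/def2-SVP. The gap from the HOMO of partner B to the LUMO of partner A at B3LYP-D3(BJ)/def2-SVP, 5.4 eV, is larger than the gap from the HOMO of partner A to the LUMO of partner B at B3LYP-D3(BJ)/def2-SVP, 3.9 eV.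

What about the two ends of the path? The whole step comes with a reaction energy of -49.0 kcal/mol in free energy (low modes after Grimme, 1 atm) between the separate, relaxed molecules of the two sides at ωB97M-V/def2-TZVP//B3LYP-D3(BJ)/def2-SVP in the gas phase. And how high is the climb on the way there? With the saddle point and the minima on both sides kept as optimised at B3LYP-D3(BJ)/def2-SVP, the barrier in free energy (low modes after Grimme, 1 atm) above the separated molecules in the gas phase comes to 5.9 kcal/mol at B3LYP-D3(BJ)/def2-SVP, 13.0 kcal/mol at B3LYP/6-31G(d), 6.2 kcal/mol at B3LYP-D3(BJ)/6-31G(d), 7.5 kcal/mol at M06-2X/6-31G(d) and 10.3 kcal/mol at ωB97M-V/def2-TZVP. The blind forecast of 16.5 kcal/mol for the barrier in free energy (low modes after Grimme, 1 atm) above the separated molecules at ωB97M-V/def2-TZVP//B3LYP-D3(BJ)/def2-SVP in the gas phase lies 6.2 kcal/mol over the calculated value.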